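Question: for the step `O=[N+]([O-])c1ccc([C:7]#[N+:1][O-:2])cc1.C[C:6]#[C:8]Br>>C[c:6]1[o:2][n:1][c:7](-c2ccc([N+](=O)[O-])cc2)[c:8]1Br`, how high is the barrier, and how far does that number differ from level to level on one set of structures?

On the left, C7 carries a benzene ring that has a nitro group at the para position. C7 is triple-bonded to N1, and N1 carries O2; N1 has a formal positive charge and O2 a formal negative charge. In the partner, C6 carries a methyl group and C8 carries a bromine atom. Two bonds must form, C7-C8 and O2-C6. In the product, C6, O2, N1, C7 and C8 make up a five-membered ring, with the methyl group on C6, the bromine on C8 and the benzene ring on C7.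

The step drawn here, read from left to right, is a 1,3-dipolar cycloaddition of a nitrile oxide to an alkyne.

At the saddle point the reacting atoms form a ring of five atoms. That saddle point and the minima on both sides were optimised at B3LYP-D3(BJ)/def2-SVP, and each further level named below is a single point on those geometries. What are the barrier and the reaction energy on that starting ground, and what does each further level give?

Here the level is B3LYP-D3(BJ)/def2-SVP in the gas phase, energies are told in electronic energy and a barrier is measured from the separated molecules, save where something else is named. The calculation gives an 11.7 kcal/mol barrier in electronic energy above the separated molecules at B3LYP-D3(BJ)/def2-SVP in the gas phase. Across the whole step stands a -83.9 kcal/mol reaction energy in electronic energy between the separate, relaxed molecules of the two sides at B3LYP-D3(BJ)/def2-SVP in the gas phase.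

Now the basis set changes while the rest of the name stays. One such level brings a 13.9 kcal/mol barrier in electronic energy above the separated molecules at B3LYP-D3(BJ)/def2-TZVP//B3LYP-D3(BJ)/def2-SVP in the gas phase, with a -78.6 kcal/mol reaction energy in electronic energy between the separate, relaxed molecules of the two sides at B3LYP-D3(BJ)/def2-TZVP//B3LYP-D3(BJ)/def2-SVP in the gas phase. Set against B3LYP-D3(BJ)/def2-SVP, B3LYP-D3(BJ)/def2-TZVP//B3LYP-D3(BJ)/def2-SVP raises the barrier, counted from the separated molecules, by 2.2 kcal/mol; both barriers are in electronic energy in the gas phase. Another brings a 9.7 kcal/mol barrier in electronic energy above the separated molecules at B3LYP-D3(BJ)/6-31G(d)//B3LYP-D3(BJ)/def2-SVP in the gas phase, with a -88.2 kcal/mol reaction energy in electronic energy between the separate, relaxed molecules of the two sides at B3LYP-D3(BJ)/6-31G(d)//B3LYP-D3(BJ)/def2-SVP in the gas phase. Set against B3LYP-D3(BJ)/def2-SVP, B3LYP-D3(BJ)/6-31G(d)//B3LYP-D3(BJ)/def2-SVP lowers the barrier, counted from the separated molecules, by 2.0 kcal/mol; both barriers are in electronic energy in the gas phase.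

Two levels remain; each shares its basis set with a level already met. What do they give for the same structures? One answer is a 19.4 kcal/mol barrier in electronic energy above the separated molecules at B3LYP/def2-SVP//B3LYP-D3(BJ)/def2-SVP in the gas phase, beside a -75.9 kcal/mol reaction energy in electronic energy between the separate, relaxed molecules of the two sides at B3LYP/def2-SVP//B3LYP-D3(BJ)/def2-SVP in the gas phase. Set against B3LYP-D3(BJ)/def2-SVP, B3LYP/def2-SVP//B3LYP-D3(BJ)/def2-SVP raises the barrier, counted from the separated molecules, by 7.7 kcal/mol; both barriers are in electronic energy in the gas phase. The other answer is a 17.4 kcal/mol barrier in electronic energy above the separated molecules at B3LYP/6-31G(d)//B3LYP-D3(BJ)/def2-SVP in the gas phase, beside a -80.2 kcal/mol reaction energy in electronic energy between the separate, relaxed molecules of the two sides at B3LYP/6-31G(d)//B3LYP-D3(BJ)/def2-SVP in the gas phase. Set against B3LYP-D3(BJ)/def2-SVP, B3LYP/6-31G(d)//B3LYP-D3(BJ)/def2-SVP raises the barrier, counted from the separated molecules, by 5.7 kcal/mol; both barriers are in electronic energy in the gas phase.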